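The starting material `C=[C:7]([CH2:9][C:5](=O)O)[CH2:8][NH2:3]` is built around one carbon, C7. That carbon carries a terminal methylene group through a double bond, and two saturated arms. One arm is the methylene C8, which bears the primary amine nitrogen N3 with its hydrogen H3. The other arm is the methylene C9, which is attached to the carboxylic acid carbon C5. The amine and the acid thus sit on opposite arms of the same alkene carbon.

The products are three small molecules: `C=[C:7]=[CH2:9]`, `[NH:3]=[CH2:8]` and `O=[CH:5]O`. Reading the labels across the arrow shows what has to happen. C8-C7 breaks and C9-C5 breaks, so both arms are cut. N3-H3 breaks, and C5-H3 forms, so the hydrogen ends up on the carbon of the former acid group, which leaves as formic acid. In the fragments that remain, C8-N3 rises to a double bond, giving the imine, and C9-C7 rises to a double bond, giving the allene. At the saddle point the reacting atoms N3, H3, C5, C9, C7 and C8 form a ring of six atoms.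

Three bonds are cut and one new bond is made in the same step. How high is the climb for such a fragmentation? And how does the number move when another level is applied to the same saddle point and minima?

To fix the terms, the level is B3LYP-D3(BJ)/def2-SVP in the gas phase and the energies are given in electronic energy, unless something else is named; a barrier is counted from the minimum at the reactant end of the path. For this fragmentation the calculation gives a 103.9 kcal/mol barrier in electronic energy above the minimum at the reactant end of the path at B3LYP-D3(BJ)/def2-SVP in the gas phase. Next, the same method with its dispersion term left out: the calculation gives a 103.9 kcal/mol barrier in electronic energy above the minimum at the reactant end of the path at B3LYP/def2-SVP//B3LYP-D3(BJ)/def2-SVP in the gas phase. On that correction by itself, at B3LYP-D3(BJ)/def2-SVP, in electronic energy, the D3(BJ) dispersion term moves the barrier, counted from the minimum at the reactant end of the path, by 0.0 kcal/mol, which counts as about the same. Turning to the next level in line, the calculation gives a 111.4 kcal/mol barrier in electronic energy above the minimum at the reactant end of the path at M06-2X/def2-TZVP//B3LYP-D3(BJ)/def2-SVP in the gas phase. The last one of the set yields a 113.2 kcal/mol barrier in electronic energy above the minimum at the reactant end of the path at ωB97M-V/def2-TZVP//B3LYP-D3(BJ)/def2-SVP in the gas phase.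

What does the step cost from end to end? At the geometry's own level the calculation gives a 56.5 kcal/mol reaction energy in electronic energy between the minima at the two ends of the path at B3LYP-D3(BJ)/def2-SVP in the gas phase. With the dispersion term left out it gives a 52.2 kcal/mol reaction energy in electronic energy between the minima at the two ends of the path at B3LYP/def2-SVP//B3LYP-D3(BJ)/def2-SVP in the gas phase. The next level returns a 57.3 kcal/mol reaction energy in electronic energy between the minima at the two ends of the path at M06-2X/def2-TZVP//B3LYP-D3(BJ)/def2-SVP in the gas phase. The last of the four returns a 57.0 kcal/mol reaction energy in electronic energy between the minima at the two ends of the path at ωB97M-V/def2-TZVP//B3LYP-D3(BJ)/def2-SVP in the gas phase.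

Now the shifts of the barrier against the starting level, in the same order. By the calculation, going from B3LYP-D3(BJ)/def2-SVP to M06-2X/def2-TZVP//B3LYP-D3(BJ)/def2-SVP, in electronic energy in the gas phase, raises the barrier, counted from the minimum at the reactant end of the path, by 7.5 kcal/mol. For the remaining level, going from B3LYP-D3(BJ)/def2-SVP to ωB97M-V/def2-TZVP//B3LYP-D3(BJ)/def2-SVP, in electronic energy in the gas phase, raises the barrier, counted from the minimum at the reactant end of the path, by 9.3 kcal/mol.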